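Bonds to make, with labels as in `C/[N+:4]([CH2-:1])=[CH:8]/C#N.FC(F)(F)[C:5]#[CH:6]>>C[N:4]1[CH2:1][C:5](C(F)(F)F)=[CH:6][C@H:8]1C#N`: C8-C6 and C1-C5. The step drawn here, read from left to right, is a 1,3-dipolar cycloaddition of an azomethine ylide to an alkyne.

The left side holds two molecules. The ylide is an open chain through N4, which carries a methyl group and a formal positive charge; C1 is a methylene end with the formal negative charge, and C8, joined to N4 by a double bond, bears one hydrogen and the cyano group. The alkyne is a terminal one: C6 carries one hydrogen, C5 carries the trifluoromethyl group, and C6-C5 is drawn as a triple bond. On the right stands one molecule, a five-membered ring of one nitrogen and four carbons. C8-C6 joins the cyano-bearing carbon to the hydrogen-bearing alkyne carbon, and C1-C5 joins the methylene end to the carbon with the trifluoromethyl group. Nothing is drawn as breaking outright. C6-C5 is a double bond in the product, and the double bond on N4 is gone, leaving N4 with single bonds to three carbons and both formal charges gone. C8 now has four different substituents and is drawn with a defined configuration.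

Both levels are run on one set of geometries, from B3LYP-D3(BJ)/def2-SVP; by reaction energy is meant the difference between the separate, relaxed molecules of the two sides; all energies are electronic energies in the gas phase. This step's reaction energy is -73.1 kcal/mol at B3LYP/def2-SVP and -79.1 kcal/mol at B3LYP-D3(BJ)/def2-SVP: the reaction energy shifts by -6.0 kcal/mol. Over 482 counted steps of this class, the median shift is -7.4 kcal/mol and eight of ten fall between -9.2 kcal/mol and -6.0 kcal/mol; this step is among those counted and lies at the upper end of that span. As to a further step of the class, take 7.4 kcal/mol off the value at B3LYP/def2-SVP, and the result estimates that step's reaction energy at B3LYP-D3(BJ)/def2-SVP, allowing 1.8 kcal/mol (how far that span reaches from its median); the margin tells how well the one level can stand in for the other in this class, not how accurate either is. Applied to this step, the rule turns -73.1 kcal/mol into -80.5 kcal/mol (less 7.4 kcal/mol); the value computed at B3LYP-D3(BJ)/def2-SVP is -79.1 kcal/mol; the two values lie 1.4 kcal/mol apart, inside the margin.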